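`CC(=O)N/[CH:3]=[CH:4]/[CH:5]=[CH:6]\[CH:7]=[CH2:9]`

To close this ring, one new bond has to be made: C9-C3 forms, joining the methylene end C9 to C3, the carbon that carries the acetamide nitrogen. No bond is broken outright. The three double bonds of the chain each give way: C9-C7 drops to a single bond, C6-C5 drops to a single bond, and C4-C3 drops to a single bond. The two single bonds between them take over: C7-C6 rises to a double bond and C5-C4 rises to a double bond. The open triene `CC(=O)N/[CH:3]=[CH:4]/[CH:5]=[CH:6]\[CH:7]=[CH2:9]` becomes the cyclohexadiene `CC(=O)N[C@H:3]1[CH2:9][CH:7]=[CH:6][CH:5]=[CH:4]1`, a six-membered ring as drawn, with the acetamide group now on a saturated carbon next to the new methylene group.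

As somebody who reads such results and does not produce them, I want to know what the price tag depends on. The saddle point and the minima on both sides were optimised at B3LYP-D3(BJ)/def2-SVP in the gas phase, and every other level named below is a single point on those same structures. How high is the barrier at the level of the geometry? By how much does the number differ when another level is put on these structures? And what does the ring closure give back?

A word on bookkeeping comes before any energy: what follows is electronic energy at B3LYP-D3(BJ)/def2-SVP in the gas phase wherever nothing else is named, with each barrier counted from the reactant at its lowest located minimum.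

I take the shifts before the barriers, going through the other levels by name. For the Minnesota entry, set against B3LYP-D3(BJ)/def2-SVP, M06-2X/def2-TZVP//B3LYP-D3(BJ)/def2-SVP raises the barrier, counted from the reactant at its lowest located minimum, by 2.0 kcal/mol, both in electronic energy in the gas phase. Next in the row, set against B3LYP-D3(BJ)/def2-SVP, PBE0-D3(BJ)/def2-TZVP//B3LYP-D3(BJ)/def2-SVP moves the barrier, counted from the reactant at its lowest located minimum, by 0.8 kcal/mol, which counts as about the same, both in electronic energy in the gas phase. The last two levels share a name and differ in their basis set. With the split-valence set, set against B3LYP-D3(BJ)/def2-SVP, ωB97X-D/def2-SVP//B3LYP-D3(BJ)/def2-SVP raises the barrier, counted from the reactant at its lowest located minimum, by 1.1 kcal/mol, both in electronic energy in the gas phase. With the triple-zeta set, set against B3LYP-D3(BJ)/def2-SVP, ωB97X-D/def2-TZVP//B3LYP-D3(BJ)/def2-SVP raises the barrier, counted from the reactant at its lowest located minimum, by 2.1 kcal/mol, both in electronic energy in the gas phase.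

Now the barriers themselves, in the same order: with the saddle point and the minima on both sides kept as optimised at B3LYP-D3(BJ)/def2-SVP, the barrier in electronic energy above the reactant at its lowest located minimum in the gas phase comes to 26.6 kcal/mol at B3LYP-D3(BJ)/def2-SVP, 28.7 kcal/mol at M06-2X/def2-TZVP, 25.8 kcal/mol at PBE0-D3(BJ)/def2-TZVP, 27.7 kcal/mol at ωB97X-D/def2-SVP and 28.7 kcal/mol at ωB97X-D/def2-TZVP.

That leaves the return on closing C9-C3. At the geometry's own level the calculation finds a reaction energy of -10.9 kcal/mol in electronic energy between the separate, relaxed molecules of the two sides at B3LYP-D3(BJ)/def2-SVP in the gas phase. The first of the single points has a reaction energy of -13.0 kcal/mol in electronic energy between the separate, relaxed molecules of the two sides at M06-2X/def2-TZVP//B3LYP-D3(BJ)/def2-SVP in the gas phase. The second comes out with a reaction energy of -14.2 kcal/mol in electronic energy between the separate, relaxed molecules of the two sides at PBE0-D3(BJ)/def2-TZVP//B3LYP-D3(BJ)/def2-SVP in the gas phase. For the third, the ring closure shows a reaction energy of -17.2 kcal/mol in electronic energy between the separate, relaxed molecules of the two sides at ωB97X-D/def2-SVP//B3LYP-D3(BJ)/def2-SVP in the gas phase. The fourth yields a reaction energy of -14.6 kcal/mol in electronic energy between the separate, relaxed molecules of the two sides at ωB97X-D/def2-TZVP//B3LYP-D3(BJ)/def2-SVP in the gas phase.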